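What happens to this ester of acetic acid when it breaks apart, and how high is the barrier of that step in two kinds of calculation?

Here is the step as drawn: `C#[C:7][CH:2](N)[O:4][C:8](C)=O>>N[CH:2]=[O:4].C#[C:7][C:8](C)=O`. C2 carries a hydrogen, an amino group, the ethynyl group through C7 and the ester oxygen O4, and O4 is bonded to C8, the carbonyl carbon of the acetyl group, which also bears a methyl group. The bonds that change in this step: a carbon-carbon bond forms, a carbon-carbon bond breaks, a carbon-oxygen bond breaks and a carbon-oxygen single bond becomes a double bond; the members of its class, steps that start from one molecule, drawn from two public data sets and recomputed here, share this pattern. Of a structure only the changing bonds, and which of them have an atom in common, decide on membership; 10 non-hydrogen atoms is the largest member's size.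

Here one molecule gives two. C7, the inner carbon of the ethynyl group, is bonded to C2 in the reactant and to C8 in the product: C8-C7 forms and C2-C7 breaks. C8-O4 breaks as well, and C2-O4 rises to a double bond. At the saddle point the reacting atoms C2, O4, C8 and C7 form a ring of four atoms. New in the products are a carbonyl group at C2 and a carbon-carbon bond at C8: in formamide C2 now bears its hydrogen, the amino group and O4, and in the ketone C8 bears the methyl group, its carbonyl oxygen and the ethynyl group.

On geometries from B3LYP-D3(BJ)/def2-SVP throughout: electronic energies in the gas phase, with barriers from the minimum at the reactant end of the path. The barrier of this step: 59.2 kcal/mol at B3LYP-D3(BJ)/def2-SVP; 61.8 kcal/mol at ωB97M-V/def2-TZVP; the move, +2.6 kcal/mol. In its class, 107 steps computed alike, the same change comes to +3.0 kcal/mol in the median and to between +0.7 kcal/mol and +5.0 kcal/mol in eight of ten: this step lies inside that span. An estimate for a next step of the class computed alike: its barrier at B3LYP-D3(BJ)/def2-SVP and the class's median on top, 2.3 kcal/mol either way, for the barrier at ωB97M-V/def2-TZVP; eight of ten or more of the counted steps bear that out. Taken as it is, this step's barrier at B3LYP-D3(BJ)/def2-SVP misses the one at ωB97M-V/def2-TZVP by 2.6 kcal/mol; with the median added the sum reads 62.2 kcal/mol and misses by 0.4 kcal/mol: within the allowance. The 107 steps counted include this step.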